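The groups at the reacting atoms can be read straight off the drawing, `COC[C:5]([C-:4](C(F)(F)F)[N+:6](C)=[CH2:7])=[O:8]>>COC[C:5]1=[C:4](C(F)(F)F)[N:6](C)[CH2:7][O:8]1`. A trifluoromethyl group sits on C4, a methoxymethyl group on the carbonyl carbon C5, a methyl group on N6, and two hydrogens on C7.

The step drawn here, read from left to right, is a ring closure of an acyl azomethine ylide to a 4-oxazoline.

On the left stands an open chain, `[CH2:7]=[N+:6](C)[C-:4]([C:5](=[O:8])COC)C(F)(F)F`. C4 carries the formal negative charge and N6 the formal positive charge. N6 is joined to C4 on one side and double-bonded to the methylene carbon C7 on the other. C4 is also bonded to C5, and O8 is the ketone oxygen on C5. On the right stands `COC[C:5]1=[C:4](C(F)(F)F)[N:6](C)[CH2:7][O:8]1`, which has no formal charges. It is a five-membered ring with one nitrogen and one oxygen in it. The ring runs O8, C5, C4, N6, C7. The one new bond is C7-O8, which ties the methylene end of the chain to the ketone oxygen and closes the ring. No bond is lost outright. C5-O8 drops to a single bond, N6-C7 drops to a single bond, and C4-C5 rises to a double bond.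

One set of geometries, optimised at B3LYP-D3(BJ)/def2-SVP, serves both levels; the energies are electronic, in the gas phase; each reaction energy is taken between the reactant and the product, each at its lowest located minimum. From B3LYP/def2-SVP to B3LYP-D3(BJ)/def2-SVP this step's reaction energy goes from -10.6 kcal/mol to -9.4 kcal/mol; the shift is +1.2 kcal/mol. Among the 55 steps counted for this class, the median shift is +1.0 kcal/mol and eight of ten fall between +0.4 kcal/mol and +1.7 kcal/mol; this step, one of those counted, lies inside that span. For a further step of this class, its reaction energy at B3LYP/def2-SVP plus 1.0 kcal/mol stands for the one at B3LYP-D3(BJ)/def2-SVP; 0.7 kcal/mol is the margin (how far that span reaches from its median); what the margin covers is the shift's spread among the counted steps, not the error of either level; a margin of more than half the median (0.7 kcal/mol on 1.0 kcal/mol) leaves the sign of the shift settled in eight cases of ten and its size open between +0.4 kcal/mol and +1.7 kcal/mol: what carries over is which way, not how far. Worked on this step, -10.6 kcal/mol plus 1.0 kcal/mol makes -9.6 kcal/mol; the value computed at B3LYP-D3(BJ)/def2-SVP is -9.4 kcal/mol; the difference, 0.2 kcal/mol, is inside the margin; taken over unchanged, the value at B3LYP/def2-SVP would lie 1.2 kcal/mol from the one at B3LYP-D3(BJ)/def2-SVP.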